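In `c1cc(-c2c[c:10]([O:1][CH2:7][CH:8]=[CH2:6])[cH:9][cH:2][cH:11]2)ccn1>>C1=C(c2ccncc2)[CH:11]=[CH:2][C@@H:9]([CH2:6][CH:8]=[CH2:7])[C:10]1=[O:1]`, C9-C6 has to form and O1-C7 has to break. O1 is bonded to the ring carbon C10 and carries the allyl chain C7, C8, C6, with C6 as its terminal methylene end. C9 is the ring carbon next to C10 and bears a hydrogen in both structures. In the drawn product, C10-O1 rises to a double bond, C7-C8 rises to a double bond and C8-C6 drops to a single bond. Within the ring, C9-C10 drops to a single bond, C9-C2 drops to a single bond and C2-C11 rises to a double bond. The pyridine ring stays attached to the same ring carbon on both sides.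

The step drawn here, read from left to right, is a Claisen-type [3,3]-sigmatropic rearrangement of an allyl vinyl or allyl aryl ether, sulfide or amine.

How high is the saddle point between these two structures, and how far does that number differ from one level of theory to another? The saddle point and the minima on both sides were optimised at B3LYP-D3(BJ)/def2-SVP, and every other level here is a single point on those geometries. At the saddle point, six of the eight labelled atoms form a ring in a boat shape, and a bond that changes lies outside that ring. Here the level is B3LYP-D3(BJ)/def2-SVP in the gas phase, energies are told in electronic energy and a barrier is measured from the reactant at its lowest located minimum, save where something else is named. The calculation finds a 38.5 kcal/mol barrier above the reactant at its lowest located minimum, in electronic energy at B3LYP-D3(BJ)/def2-SVP in the gas phase. Beside it stands an 11.0 kcal/mol reaction energy between the reactant and the product, each at its lowest located minimum, in electronic energy at B3LYP-D3(BJ)/def2-SVP in the gas phase.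

What does the barrier come to when the functional stays and the basis set changes? One single point gives a 36.9 kcal/mol barrier above the reactant at its lowest located minimum, in electronic energy at B3LYP-D3(BJ)/6-31G(d)//B3LYP-D3(BJ)/def2-SVP in the gas phase. With it comes a 10.2 kcal/mol reaction energy between the reactant and the product, each at its lowest located minimum, in electronic energy at B3LYP-D3(BJ)/6-31G(d)//B3LYP-D3(BJ)/def2-SVP in the gas phase. With B3LYP-D3(BJ)/def2-SVP as the reference, B3LYP-D3(BJ)/6-31G(d)//B3LYP-D3(BJ)/def2-SVP gives a barrier, counted from the reactant at its lowest located minimum, that is 1.6 kcal/mol lower, in electronic energy in the gas phase. Another basis set under the same functional gives a 36.2 kcal/mol barrier above the reactant at its lowest located minimum, in electronic energy at B3LYP-D3(BJ)/def2-TZVP//B3LYP-D3(BJ)/def2-SVP in the gas phase. Alongside stands a 10.0 kcal/mol reaction energy between the reactant and the product, each at its lowest located minimum, in electronic energy at B3LYP-D3(BJ)/def2-TZVP//B3LYP-D3(BJ)/def2-SVP in the gas phase. With B3LYP-D3(BJ)/def2-SVP as the reference, B3LYP-D3(BJ)/def2-TZVP//B3LYP-D3(BJ)/def2-SVP gives a barrier, counted from the reactant at its lowest located minimum, that is 2.3 kcal/mol lower, in electronic energy in the gas phase.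

Which numbers belong to another functional on the original basis set? That single point yields a 42.4 kcal/mol barrier above the reactant at its lowest located minimum, in electronic energy at PBE0-D3(BJ)/def2-SVP//B3LYP-D3(BJ)/def2-SVP in the gas phase. With it comes a 10.8 kcal/mol reaction energy between the reactant and the product, each at its lowest located minimum, in electronic energy at PBE0-D3(BJ)/def2-SVP//B3LYP-D3(BJ)/def2-SVP in the gas phase. With B3LYP-D3(BJ)/def2-SVP as the reference, PBE0-D3(BJ)/def2-SVP//B3LYP-D3(BJ)/def2-SVP gives a barrier, counted from the reactant at its lowest located minimum, that is 3.9 kcal/mol higher, in electronic energy in the gas phase.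

And a level that differs in functional and in basis set at once? Its single point yields a 45.1 kcal/mol barrier above the reactant at its lowest located minimum, in electronic energy at ωB97X-D/def2-TZVP//B3LYP-D3(BJ)/def2-SVP in the gas phase. Beside it stands a 9.3 kcal/mol reaction energy between the reactant and the product, each at its lowest located minimum, in electronic energy at ωB97X-D/def2-TZVP//B3LYP-D3(BJ)/def2-SVP in the gas phase. With B3LYP-D3(BJ)/def2-SVP as the reference, ωB97X-D/def2-TZVP//B3LYP-D3(BJ)/def2-SVP gives a barrier, counted from the reactant at its lowest located minimum, that is 6.6 kcal/mol higher, in electronic energy in the gas phase.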